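`COC(OC)[CH2:4][OH:7].FC[CH:3]=[O:6]`

On the alcohol side of this case, C4 carries the hydroxyl oxygen O7 with its hydrogen H7, a further hydrogen H4, and a neighbouring carbon that bears two methoxy groups. On the other side, C3 is a carbonyl carbon, double-bonded to O6 and joined to a fluoromethyl group. The step as drawn is `COC(OC)[CH2:4][OH:7].FC[CH:3]=[O:6]>>COC(OC)[CH:4]=[O:7].FC[CH2:3][OH:6]`. The step drawn here, read from left to right, is an uncatalysed transfer of two hydrogens from an alcohol to a carbonyl group. Four bonds are marked: H4-C3 and H7-O6 form, while H4-C4 and O7-H7 break. In the drawing, C4-O7 rises to a double bond and C3-O6 drops to a single bond.

From these structures alone, a forecast can be traced in four parts. The forecaster mistakenly reasoned that the dimethoxymethyl group, which in fact withdraws electrons inductively, would make C4 a willing hydride donor. It expected the fluoromethyl group to make C3 a more electrophilic target. The forecaster expected the net exchange to be close to thermoneutral or mildly downhill, and it reasoned that the transition state should sit central on the path. The forecaster reasoned that the barrier would come from a hydride moving between two carbons with no metal or acid to polarise the carbonyl. The forecaster thought that the light proton on oxygen would move more easily than the hydride on carbon. H7-O6 was expected to change before O7-H7, and the path should read as two successive stages, proton first and hydride second.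

Two conventions apply to what comes next. Energies are given in electronic energy at B3LYP-D3(BJ)/def2-SVP in the gas phase and a barrier is counted from the complex of the two partners, unless something else is named. By bond order is meant the Wiberg bond order in the IAO basis, by charge the IAO charge.

For H4 and H7, the two atoms in transit, the calculation finds that at 50% of the stretch of the path in which the bonds change, the electronic energy at B3LYP-D3(BJ)/def2-SVP in the gas phase is 27.5 kcal/mol above the complex of the two partners, with H4-C3 at 1.34 Å (bond order 0.45), H7-O6 at 1.19 Å (0.44), H4-C4 at 1.33 Å (0.46), O7-H7 at 1.20 Å (0.43). The climb comes out as a barrier of 33.1 kcal/mol above the complex of the two partners, in electronic energy at ωB97M-V/def2-TZVP//B3LYP-D3(BJ)/def2-SVP in the gas phase. Beside it stands a barrier of 27.5 kcal/mol above the complex of the two partners, in electronic energy at B3LYP-D3(BJ)/def2-SVP in the gas phase. The blind forecast of 37.0 kcal/mol for the barrier in electronic energy above the complex of the two partners at B3LYP-D3(BJ)/def2-SVP in the gas phase was 9.5 kcal/mol too high.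

Where does the transition state lie? The blind forecast that the transition state would be central holds: the four forming and breaking bonds have made 50% of their change in bond order at the transition state, on average: by that measure (under 40% early, over 60% late) it is central; where it lies on the way, in per cent of the stretch, is another measure.

Do the bonds change together or one after the other? The blind forecast that the path would run in two stages does not hold: along the path the bonds change in one stage. Around H7, the forecast that H7-O6 would change before O7-H7 along the path stays open: the calculation does not settle it.

The atoms C4 and O7 come next: at 96% of the stretch of the path in which the bonds change, the electronic energy at B3LYP-D3(BJ)/def2-SVP in the gas phase is 10.9 kcal/mol above the complex of the two partners, with H4-C3 at 1.11 Å (bond order 0.86), H7-O6 at 0.98 Å (0.77), H4-C4 at 1.85 Å (0.06), O7-H7 at 1.65 Å (0.10). The path goes on beyond the point at 96% of that stretch: the energy there is still 11.2 kcal/mol above the minimum at the product end of the path. The step has a reaction energy that comes to -0.3 kcal/mol between the minima at the two ends of the path, in electronic energy at B3LYP-D3(BJ)/def2-SVP in the gas phase.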